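Start with what sits on the reacting atoms in this reaction as drawn: `[BH3-:6][NH3+:8].C/[N:3]=[CH:9]/c1cccc(OC(F)(F)F)c1>>[BH2:6][NH2:8].C[NH:3][CH2:9]c1cccc(OC(F)(F)F)c1`. The step drawn here, read from left to right, is a transfer of two hydrogens from an amine borane to an imine.

What do you see on the left? The amine borane is one boron and one nitrogen, B6 and N8, joined to each other. The drawing puts a formal negative charge on B6 and a formal positive charge on N8. B6 bears three hydrogens, and one of them is H6. N8 also bears three hydrogens, and one of them is H8. Neither atom carries a carbon group.

Now the imine. Its double bond joins N3 and C9, and the molecule carries no formal charge. N3 bears a methyl group and no hydrogen. C9 bears one hydrogen and a benzene ring, and that ring carries a trifluoromethoxy group in the meta position relative to C9.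

Which bonds change? Two bonds to hydrogen break, both in the amine borane, and two form, both on the imine. H8-N8 breaks and H8-N3 forms, so this hydrogen passes from nitrogen to nitrogen. B6-H6 breaks and H6-C9 forms, so this hydrogen passes from boron to carbon. In the same step, C9-N3 drops to a single bond.

What is new on the right? N3 now bears the former H8 beside its methyl group, and C9 now bears the former H6 beside its own hydrogen and the ring, which makes the second product a secondary amine. B6 and N8 now bear two hydrogens each, and the drawing shows neither formal charge.

Both barriers count from the separated molecules, at B3LYP-D3(BJ)/def2-SVP in the gas phase, with geometries and harmonic frequencies of that level; in this class two molecules meet at the saddle point. Zero-point energy is what a molecule's vibrations keep at absolute zero; a barrier takes in its change from starting point to saddle point. A correction of -1.7 kcal/mol leads from 5.9 kcal/mol in electronic energy to 4.2 kcal/mol with zero-point energy. 49 reactions counted for the class: a median correction of -1.3 kcal/mol, four in five between -1.9 kcal/mol and -0.8 kcal/mol. For a further reaction of the class: its electronic barrier less 1.3 kcal/mol, margin 0.6 kcal/mol: enough in at least four of five counted reactions. Here: 5.9 kcal/mol less 1.3 kcal/mol leaves 4.6 kcal/mol, against 4.2 kcal/mol computed: 0.4 kcal/mol apart, inside the margin. B3LYP-D3(BJ)/def2-SVP puts this step's electronic barrier too low: on the same geometries ωB97M-V/def2-TZVP gives 13.5 kcal/mol.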